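A: In `CC(=O)[C:7]1=[CH:8][C:5](=O)[C@@H:3]1C>>CC(=O)/[C:7]([CH:8]=[C:5]=O)=[CH:3]\C` the bond to break is C5-C3, and no new bond has to be made.

B: What stands around that bond in the reactant?

A: A ring of four atoms, C3, C5, C8 and C7. C5 carries the doubly bonded oxygen, C3 a methyl group and C7 an acetyl group.

B: And what else changes in the drawing?

A: C5-C8 rises to a double bond, C7-C3 rises to a double bond, and C8-C7 drops to a single bond.

A: The step drawn here, read from left to right, is an electrocyclic ring opening of a cyclobutenone to a vinylketene.

B: At which level was the geometry found?

A: The saddle point and the minima on both sides were optimised at B3LYP-D3(BJ)/def2-SVP, and every other level is a single point on those geometries.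

B: How high is the barrier there, and what do the single points give for this saddle point?

A: For what comes, the level is B3LYP-D3(BJ)/def2-SVP in the gas phase, the energies are given in electronic energy and a barrier is counted from the reactant at its lowest located minimum, unless something else is named. The calculation gives a barrier of 24.8 kcal/mol at B3LYP-D3(BJ)/def2-SVP in the gas phase, in electronic energy, above the reactant at its lowest located minimum. The first single point brings a barrier of 25.3 kcal/mol at B3LYP/def2-SVP//B3LYP-D3(BJ)/def2-SVP in the gas phase, in electronic energy, above the reactant at its lowest located minimum.

B: And with the other basis set?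

A: That single point carries a barrier of 23.9 kcal/mol at B3LYP-D3(BJ)/def2-TZVP//B3LYP-D3(BJ)/def2-SVP in the gas phase, in electronic energy, above the reactant at its lowest located minimum.

B: A different functional on the original basis set?

A: Here the step has a barrier of 27.4 kcal/mol at PBE0-D3(BJ)/def2-SVP//B3LYP-D3(BJ)/def2-SVP in the gas phase, in electronic energy, above the reactant at its lowest located minimum.

B: And the level that differs in both functional and basis set?

A: There the saddle point stands at a barrier of 28.4 kcal/mol at ωB97M-V/def2-TZVP//B3LYP-D3(BJ)/def2-SVP in the gas phase, in electronic energy, above the reactant at its lowest located minimum.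

B: Now the reaction energies, in the same order.

A: The geometry's own level opens with a reaction energy of -2.5 kcal/mol at B3LYP-D3(BJ)/def2-SVP in the gas phase, in electronic energy, between the reactant and the product, each at its lowest located minimum. Beside it stands a reaction energy of -1.9 kcal/mol at B3LYP/def2-SVP//B3LYP-D3(BJ)/def2-SVP in the gas phase, in electronic energy, between the reactant and the product, each at its lowest located minimum. Then comes a reaction energy of -4.0 kcal/mol at B3LYP-D3(BJ)/def2-TZVP//B3LYP-D3(BJ)/def2-SVP in the gas phase, in electronic energy, between the reactant and the product, each at its lowest located minimum. The next entry is a reaction energy of 2.0 kcal/mol at PBE0-D3(BJ)/def2-SVP//B3LYP-D3(BJ)/def2-SVP in the gas phase, in electronic energy, between the reactant and the product, each at its lowest located minimum. The series closes with a reaction energy of 0.8 kcal/mol at ωB97M-V/def2-TZVP//B3LYP-D3(BJ)/def2-SVP in the gas phase, in electronic energy, between the reactant and the product, each at its lowest located minimum.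

B: And the barriers, set against the level of the geometry?

A: Going from B3LYP-D3(BJ)/def2-SVP to B3LYP/def2-SVP//B3LYP-D3(BJ)/def2-SVP, in electronic energy in the gas phase, moves the barrier, counted from the reactant at its lowest located minimum, by 0.5 kcal/mol: the two values count as about the same. Next, going from B3LYP-D3(BJ)/def2-SVP to B3LYP-D3(BJ)/def2-TZVP//B3LYP-D3(BJ)/def2-SVP, in electronic energy in the gas phase, moves the barrier, counted from the reactant at its lowest located minimum, by 0.9 kcal/mol: the two values count as about the same. For the third single point, going from B3LYP-D3(BJ)/def2-SVP to PBE0-D3(BJ)/def2-SVP//B3LYP-D3(BJ)/def2-SVP, in electronic energy in the gas phase, raises the barrier, counted from the reactant at its lowest located minimum, by 2.6 kcal/mol. Finally, going from B3LYP-D3(BJ)/def2-SVP to ωB97M-V/def2-TZVP//B3LYP-D3(BJ)/def2-SVP, in electronic energy in the gas phase, raises the barrier, counted from the reactant at its lowest located minimum, by 3.6 kcal/mol.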